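Let us begin with the drawing and ask which groups sit on or next to the reacting atoms: `CC(C)[C:6]1=[C:9](C(F)(F)F)[CH2:2][N:5]=[N:8][CH2:4]1>>CC(C)[C:6]([C:9](C(F)(F)F)=[CH2:2])=[CH2:4].[N:5]#[N:8]`. As drawn, from left to right, this step is a retro-Diels-Alder loss of dinitrogen from a 3,6-dihydropyridazine to a diene. What do you have in the reactant? You have a ring of six atoms, C6, C9, C2, N5, N8 and C4, with double bonds at C9-C6 and N8-N5. Which groups sit at the bonds that break? C2 and C4 are methylene carbons: C2 is bonded to N5 and C9, and C4 is bonded to N8 and C6. One atom further out, C9 carries the trifluoromethyl group and C6 carries the isopropyl group, and neither of these two ring carbons bears a hydrogen. What stands on the other side of the arrow? You find two molecules, the diene `[CH2:4]=[C:6]([C:9](=[CH2:2])C(F)(F)F)C(C)C` and dinitrogen `[N:5]#[N:8]`. Which bonds change? C2-N5 breaks and C4-N8 breaks. N8-N5 rises to a triple bond. C2-C9 rises to a double bond, C6-C4 rises to a double bond, and C9-C6 drops to a single bond. C2 and C4 are now the two methylene ends of the diene. The geometries are those optimised in the gas phase, and a solvent model enters by single-point energies on them; the barriers told here are electronic energies, all at B3LYP-D3(BJ)/def2-SVP; a barrier is counted from the reactant at its lowest located minimum. For this step the calculation gives a barrier of 12.9 kcal/mol in a conductor-like polarizable continuum model of acetonitrile and of 13.7 kcal/mol in the SMD (solvation model based on density) continuum model of acetonitrile: a change of +0.8 kcal/mol. Looking at all 345 counted steps of this class, the shift of the barrier has +0.7 kcal/mol as its median and +0.5 kcal/mol to +0.9 kcal/mol as the span of eight in ten; this step belongs to those counted and lies within that span. When a further step of the class is taken up, add 0.7 kcal/mol to the value in the conductor-like model of acetonitrile, and the result estimates that step's barrier in the SMD model of acetonitrile; the margin on that is 0.2 kcal/mol, the farthest that the span runs from its median; the margin tells how well the one model's barrier can stand in for the other's, nothing on either model's accuracy. Carried out on this step, the rule gives 12.9 kcal/mol plus 0.7 kcal/mol, that is 13.6 kcal/mol; in the SMD model of acetonitrile the calculation finds 13.7 kcal/mol; the two lie 0.1 kcal/mol apart, inside the margin; without the 0.7 kcal/mol of the rule the gap is 0.8 kcal/mol.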